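On seeing `CCOC(=O)/[CH:4]=[CH:5]/[O:6][CH2:8][C:2]#[CH:7]>>CCOC(=O)[C@H:4]([CH:7]=[C:2]=[CH2:8])[CH:5]=[O:6]`, the forecaster thought that C4, C5, O6, C8, C2 and C7 would line up as one cyclic array.

The step drawn here, read from left to right, is a propargyl Claisen-type [3,3]-sigmatropic rearrangement to an allene.

The drawing can be read atom by atom. An ethyl ester stands on C4, and C4 is double-bonded to C5. C5 carries the ether oxygen O6, and O6 is tied to the methylene carbon C8. C8 is joined to C2, and C2 is triple-bonded to the terminal carbon C7. On the right side of the arrow, C4-C7 is a new bond and O6-C8 is lost. C5-O6 rises to a double bond, so C5 ends as an aldehyde carbon. C4-C5 drops to a single bond. C8-C2 rises to a double bond and the triple bond C2-C7 ends as a double bond, so C8, C2 and C7 make up the allene. C4 now holds the ester, the aldehyde carbon C5 and the allene carbon C7.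

The forecaster reasoned that the ester on C4 would pull electron density from the vinyl end. It reasoned that this pull should stabilize enolate-like character on the oxygen-bearing fragment as O6-C8 stretched. That effect should lower the barrier against an unsubstituted propargyl vinyl ether. The forecaster argued that the alkyne end would be a poorer partner than an alkene for the new bond because its orbital would lie in a stiff, linear framework. It also thought that the propargyl oxygen bond would be relatively strong. It expected a mild entropy penalty since the flexible ether would have to close into a cyclic arrangement. The forecaster reasoned its way from this balance to a figure for the barrier.

The forecaster pictured a polarized six-membered arrangement at the saddle point and guessed a distance for O6-C8 and one for C4-C7. It reasoned that bond breaking and bond forming would both be roughly midway. It concluded that the allene would still be unfinished and that the transition state would be central.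

The optimised structures come next, with the breaking bond to begin with. The calculation starts from O6-C8 at 1.43 Å at the reactant end of the path and reaches O6-C8 at 1.83 Å at the transition state. The forecast of 1.95 Å for O6-C8 was 0.12 Å too long, which counts as a hit.

For the new carbon-carbon bond, the path ends with C4-C7 at 1.52 Å at the product end of the path, and the optimised saddle point has C4-C7 at 2.21 Å at the transition state. The forecast of 2.30 Å for C4-C7 was 0.09 Å too long, which counts as a hit.

Next comes the bonding at that same point. The charges are IAO charges and the bond orders are of Wiberg's kind, in the IAO basis, at B3LYP-D3(BJ)/def2-SVP. Along the path the bonds change in one stage. The two bonds in play show C4-C7 with a bond order of 0.32 at the transition state and O6-C8 with a bond order of 0.49. The rest of the ring shows C5-O6 with a bond order of 1.41, C8-C2 with a bond order of 1.37 and C4-C5 with a bond order of 1.42. The alkyne end shows C2-C7 with a bond order of 2.45. C4-C7 has made 32% of its change in bond order, and O6-C8 has made 47% of its change in bond order. On average the two forming and breaking bonds stand at 40% of their change in bond order. On where the saddle point stands along the path, the blind forecast that the transition state would be central does not hold: the saddle point is early.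

Now the energy of the whole step and the height of the climb. Unless something else is named, an energy here is a free energy (harmonic, 1 M) at M06-2X/def2-TZVP on geometries from B3LYP-D3(BJ)/def2-SVP in the gas phase, and a barrier is counted from the minimum at the reactant end of the path. The whole step comes with a reaction energy of -14.1 kcal/mol in free energy (harmonic, 1 M) between the minima at the two ends of the path at M06-2X/def2-TZVP//B3LYP-D3(BJ)/def2-SVP in the gas phase.

A continuum of solvent around the molecule is the next question. Going from the gas phase to the SMD (solvation model based on density) continuum model of toluene at B3LYP-D3(BJ)/def2-SVP, in electronic energy, moves the barrier, counted from the reactant at its lowest located minimum, by 0.2 kcal/mol, which counts as about the same. Going from the gas phase to the SMD (solvation model based on density) continuum model of acetonitrile at B3LYP-D3(BJ)/def2-SVP, in electronic energy, moves the barrier, counted from the reactant at its lowest located minimum, by 0.2 kcal/mol, which counts as about the same.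

Turning to the climb itself, with the saddle point and the minima on both sides kept as optimised at B3LYP-D3(BJ)/def2-SVP, the barrier in free energy (harmonic, 1 M) above the minimum at the reactant end of the path in the gas phase comes to 28.4 kcal/mol at B3LYP-D3(BJ)/def2-SVP, 33.6 kcal/mol at M06-2X/6-31G(d), 32.9 kcal/mol at ωB97M-V/def2-TZVP, 32.9 kcal/mol at ωB97X-D/6-311+G(d,p) and 34.5 kcal/mol at M06-2X/def2-TZVP. The blind forecast of 27.0 kcal/mol for the barrier in free energy (harmonic, 1 M) above the minimum at the reactant end of the path at M06-2X/def2-TZVP//B3LYP-D3(BJ)/def2-SVP in the gas phase was 7.5 kcal/mol too low.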